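A: How high is the barrier in this molecule?

B: Start from the drawing. `C1(CC1)c1[c:6]([NH:2][C:4](C)=[O:5])[cH:1]c(c(c1)F)Nc1nc2c(cnn2c(c1)NC1CC1)C#N` The moving part is C4-N2, the bond joining the acetyl carbon to the nitrogen. N2 carries H2 and the ring carbon C6, and C4 carries O5 and a methyl group. The aromatic ring holds a cyclopropyl group on the carbon beside C6, and C1 on the other side bears a hydrogen. What happens here is a turn about the bond from carbon to nitrogen in an N-aryl amide.

A: Where do the numbers come from?

B: The source of both geometries and energies is a neural network potential, OrbMol v2.

A: First the forecast, made blind from the drawing.

B: The forecaster saw H2 on the oxygen side at the start, which left C6 opposite O5 and near the acetyl methyl, a cis-type amide of the less favoured kind, and judged that the turn ran downhill to the usual secondary amide arrangement with C6 beside O5. It reasoned that in the gas phase the end form also escaped a poor alignment of the N2-H2 and carbonyl dipoles (a mistake, since these dipoles partly cancel at the start and lie roughly parallel in the end form) and relieved the clash between methyl and ring. The hydrogen on C1 could reach O5 weakly, it thought, but the cyclopropyl group on the other ortho position twisted the ring out of the amide plane and weakened that contact, which kept the stabilisation moderate. The barrier, in its view, came from breaking the conjugation between the lone pair on N2 and the carbonyl. An aryl group competed for that lone pair and cut the cost below that of a simple secondary amide, although the ortho twist limited the competition, and it took the climb from the start as the barrier from the end form minus the stabilisation. At the transition state it pictured N2 pyramidalising and C4-N2 losing its partial double-bond character and stretching.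

A: Now the calculation. How far did the molecule climb?

B: The measure is gas-phase electronic energy, from the first minimum. The turn takes a climb of 10.6 kcal/mol to the saddle point. One starting conformer lies behind the barrier. On the barrier the forecaster offered 14.0 kcal/mol, which is 3.4 kcal/mol too high.

A: And the end of the path?

B: Counted from the start, the final form is 6.3 kcal/mol lower. On the end minus the start the forecaster named -3.0 kcal/mol, which is 3.3 kcal/mol too high. The final form faces a barrier of 16.9 kcal/mol for the way back. Just one of the two ways over the top was computed.

A: Which atoms trade places beside the carbonyl?

B: The side of O5 is held by H2 before the turn and by C6 after the turn. The torsion O5-C4-N2-H2 runs from about 10° through 66° in the transition structure to about 175°. The torsion angle O5-C4-N2-C6 runs from about 175° through -64° at the transition state to about 5°. At the saddle point both groups on N2 lean toward O5, one on each face of the carbonyl plane.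

A: What does the axis itself do?

B: C4-N2 passes from 1.38 Å through 1.45 Å in the transition structure to 1.37 Å. The guess of 1.44 Å for the axis at the saddle point was 0.01 Å too short. At the transition state the angle sum at N2 comes to about 340°; it is 358° before the turn and 359° after the turn. C4-O5 stands at 1.20 Å in the transition structure, against 1.21 Å before the turn and 1.22 Å after the turn.

A: Does the ring stay put?

B: N2-C6 turns as well on the way. Before the turn the tilt about N2-C6, counted from flat, is about 55°, at the transition state about 35°, after the turn about 35°.

A: What stands behind those energies?

B: The potential mimics ωB97M-V in def2-TZVPD.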